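`C[Si](C)(C)[C:6](=[CH2:3])[CH2:5][O:1][C:9]#[N:4]>>C[Si](C)(C)[C:6]([CH2:3][N:4]=[C:9]=[O:1])=[CH2:5]`

`C[Si](C)(C)O[C:6](=[CH2:3])[CH2:5][O:1][C:9]#[N:4]>>C[Si](C)(C)O[C:6]([CH2:3][N:4]=[C:9]=[O:1])=[CH2:5]`

Taken from left to right as drawn, the one reaction is a [3,3]-sigmatropic rearrangement of an allylic cyanate or thiocyanate to an isocyanate or isothiocyanate and so is the other.

The single change between the two structures is the group on C6: the trimethylsilyl member bears a trimethylsilyl group, bonded to C6 through silicon, and the trimethylsiloxy member bears a trimethylsiloxy group, bonded to C6 through an oxygen atom that carries the silicon. On the left-hand side of each reaction stands a cyanate. C6 holds the methylene end C3 by a double bond and the methylene carbon C5 by a single bond; C5 carries O1, O1 is bonded to C9, and C9 is joined to N4 by a triple bond. On the right-hand side stands an isocyanate, with the chain N4, C9, O1 on C3 and with C5 as the methylene end. In both reactions, N4-C3 is the new bond and O1-C5 is lost. C5-C6 rises to a double bond and C6-C3 drops to a single bond; C9-O1 rises to a double bond and N4-C9 drops from a triple to a double bond. On each side the changed group sits on C6, an atom of C5-C6 and of C6-C3, and next to C3 and C5, the carbon atoms of N4-C3 and O1-C5.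

A reaction energy is, for both members, the difference between the reactant and the product, each at its lowest located minimum, left-hand side subtracted from right-hand side; the four numbers rest on the structures optimised at B3LYP-D3(BJ)/def2-SVP; neither the kind of energy nor the medium changes: each number is an electronic reaction energy in the gas phase; reaction energies are ranked with their signs, the more negative being the lower, and not ranked at 1.0 kcal/mol or less apart.

The trimethylsilyl member's reaction energy at M06-2X/def2-TZVP amounts to -24.3 kcal/mol, the trimethylsiloxy member's to -27.1 kcal/mol, so that the trimethylsiloxy member lies 2.8 kcal/mol lower.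

Taken at ωB97M-V/def2-TZVP, the reaction energy is -25.5 kcal/mol in the trimethylsilyl member's case and -28.4 kcal/mol in the trimethylsiloxy member's; the trimethylsiloxy member's reaction energy is the lower of the two, by 2.9 kcal/mol.

Run the trimethylsiloxy member's reaction forwards and the trimethylsilyl member's backwards, on paper: the energy of that exchange is the trimethylsiloxy member's reaction energy less the trimethylsilyl member's.

From M06-2X/def2-TZVP to ωB97M-V/def2-TZVP, -1.2 kcal/mol is the shift of the trimethylsilyl member's reaction energy and -1.3 kcal/mol that of the trimethylsiloxy member's; the difference between the two changes by 0.1 kcal/mol, from -2.8 kcal/mol to -2.9 kcal/mol.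

For this class the count runs over 206 pairs, which draw on 148 reactions: a pair's difference changes by a median of 0.4 kcal/mol, against 1.7 kcal/mol for a reaction energy alone, both as sizes; in eight pairs out of ten the change is 0.7 kcal/mol or less; of 148 pairs with a lower member at M06-2X/def2-TZVP, that member is still the lower at ωB97M-V/def2-TZVP in 142, the other one in none, and the call is too close in 6; this pair is part of that count.

Looking ahead to the next pair of this class, carry the difference at M06-2X/def2-TZVP over unchanged; eight times out of ten the difference at ωB97M-V/def2-TZVP lies within 0.7 kcal/mol of that; the ranking is kept in 142 of 148 ranked pairs; the 0.4 kcal/mol of a difference compares with 1.7 kcal/mol for a reaction energy on its own: at least double; whether either level is right in itself, these counts do not say.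

In this pair the difference changes by 0.1 kcal/mol, within the rule's 0.7 kcal/mol; the ranking is the same both times: the trimethylsiloxy member lies lower at M06-2X/def2-TZVP and at ωB97M-V/def2-TZVP.

How often such an estimate holds was counted on some computed cases of the class; for further cases it may hold less often.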